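The forecaster reasoned that what we have on the board is an insertion: the double bond of one reactant is pushed into a single bond of the other. Let us draw it for ourselves. The reactants are `C/[CH:7]=[CH:3]\N` and `N[CH2:4][CH:2]=O`, and the product is the one molecule `C[C@H:7]([C@H:3](N)[CH:2]=O)[CH2:4]N`. Reading the labels, C4-C7 forms, C2-C3 forms and C4-C2 breaks. C3-C7 drops to a single bond. The four reacting atoms, C2, C3, C7 and C4, make a ring of four at the saddle point.

The forecaster argued that a four-centre exchange of this kind gets no help from orbital symmetry, so that a closed-shell saddle point should have to be strongly polarised to be reachable. It reasoned that C4 would take on cationic character next to its amino group, while C2 would be left with the character of a formyl anion. The forecaster thought that the methyl-bearing carbon C7 would be the nucleophilic carbon of its reactant and should pair with C4, and that C3 should pair with C2. In the forecaster's view the polarity would be coherent, but the anionic character at C2 was expected to be costly. The forecaster concluded that the barrier should stand above what true pericyclic additions need, but it expected it to stay below a heterolysis in separate steps.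

On geometry, the forecaster expected the breaking of C4-C2 to be advanced at the saddle point. It reasoned that C2-C3 should be the less developed of the two new bonds, since it would depend on charge that builds only as C7 is attacked. Both distances were expected to sit about in the middle of their change, so the forecaster judged that the transition state would be central.

Now we wipe that corner of the board and write up the calculated saddle point. For the three distances the calculation gives 2.40 Å for C4-C7 and 1.67 Å for C2-C3 and 2.03 Å for C4-C2 at the transition state. Before we talk about bond orders we fix our terms: charges are IAO charges and bond orders are Wiberg bond orders in the IAO basis, at B3LYP-D3(BJ)/def2-SVP on the data set's geometries. The two new bonds come out as C2-C3 with a bond order of 0.69 at the transition state and C4-C7 with a bond order of 0.24. The breaking bond appears as C4-C2 with a bond order of 0.46, and the former double bond as C3-C7 with a bond order of 1.11. On how far each new bond has come: C2-C3 has made 72% of its change in bond order, and C4-C7 has made 24% of its change in bond order. So the forecast that C2-C3 would be the less developed new bond does not hold. For the breaking bond, C4-C2 has made 54% of its change in bond order. Over the whole ring, on average the three forming and breaking bonds stand at 50% of their change in bond order, and the calculation gives a synchronicity of 0.74 at the transition state. The polarisation can be looked at through the charges, where the calculation puts -0.18 e on C4 at the transition state and 0.16 e on C2. Judged by these charges, the forecast of a cationic C4 and an anionic C2 does not hold.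

Then we come to the energies, and we agree on a convention: unless something else is named, an energy here is an electronic energy at B3LYP-D3/TZVP in the gas phase, and a barrier is counted from the separate reactants, each as the data set optimised it on its own. The RGD1 data set gives the energies, at B3LYP-D3/TZVP; ours, on the set's geometries, are the bond orders and charges, at B3LYP-D3(BJ)/def2-SVP; the set assigned the saddle point to this reaction with a trained classifier, and it reports no path followed from it at a DFT level. For the forward direction the calculation gives a barrier of 63.3 kcal/mol in electronic energy at B3LYP-D3/TZVP in the gas phase (above the separate reactants, each as the data set optimised it on its own). Between the two sides it gives a reaction energy in electronic energy at B3LYP-D3/TZVP in the gas phase (between the molecules of the two sides, each as the data set optimised it on its own) that comes to -18.4 kcal/mol. For the way back we write down a reverse barrier in electronic energy at B3LYP-D3/TZVP in the gas phase (above the product as the data set optimised it on its own) that comes to 81.8 kcal/mol.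

What remains is to go down the list item by item. On the position of the saddle point: the blind forecast that the transition state would be central holds: this is a central transition state. On the breaking bond: the blind forecast of 2.15 Å for C4-C2 at the transition state is 0.12 Å longer than the calculated value and counts as a hit. On the new bond between the carbonyl carbon and the amino-bearing carbon: the forecast of 2.25 Å for C2-C3 is 0.58 Å longer than the calculated value. On the height: the blind forecast of 52.0 kcal/mol for the barrier in electronic energy at B3LYP-D3/TZVP in the gas phase (above the separate reactants, each as the data set optimised it on its own) lies 11.3 kcal/mol under the calculated value.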